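How high is the barrier when the phenyl ring on this fused ring system swings past its neighbours? Here is the molecule: `[c:8]1([c:5](ccc[cH:4]1)[O:9]C(F)(F)F)-[c:2]1[c:3](n2ccsc2[n:7]1)C1C(=C(C)NC(=[C:6]1C(=O)OC)C)C(=O)OC`. The bond that turns is C2-C8, which joins a fused pair of five-membered rings, sulfur in one of them, to the phenyl ring. What happens here is a biaryl-type turn through the plane. Next to the axis, C3 bears a branched alkyl carbon, N7 is bare, C5 bears an ether oxygen and C4 bears a hydrogen. The neural network potential OrbMol v2 supplied both energies and geometries.

The forecaster studied the drawing and asked which pairing crossed the plane. The forecaster judged this passage the favourable route: the plain hydrogen on C4 faced the dihydropyridine side and the oxygen on C5 faced the bare nitrogen N7, whereas the alternative pushed the trifluoromethoxy group into the dihydropyridine. It was still not free, the forecaster thought, for the hydrogen on C4 had to press against the tertiary carbon on C3, though that carbon could point its own hydrogen toward the phenyl ring and the outward splay of the five-membered ring gave some relief. On the other side, the oxygen on C5 met the lone pair of N7, a repulsive contact, yet the trifluoromethoxy group could rotate out of the ring plane and leave an electrostatic cost rather than a severe steric one. Conjugation across the bond gave something back in the flat form, and bond angles could open. At the start the forecaster pictured strongly twisted rings, the crowding outweighing the conjugation. The barrier, in this view, came mostly from the hydrogen contact and the oxygen–nitrogen repulsion.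

Here is what the calculation found, and the geometry comes first. At the transition state C3 faces C4 and N7 faces C5. At the transition state the angle between the two ring planes comes to 0°; it is about 85° in the form it leaves and about 65° in the form it reaches. The torsion C3-C2-C8-C5 is 179° in the transition structure. Each side of the ring pair has its own contact to read. Where C3 passes C4, C6···H4 closes to 2.48 Å in the transition state. Where N7 passes C5, N7···O9 closes to 2.67 Å in the transition structure. At the saddle point the angle C2-C8-C5 comes to 124°; it is 120° in the form it leaves and 122° in the form it reaches. The potential was built to copy ωB97M-V in def2-TZVPD. C2-C8 is 1.48 Å at all three points.

Then the energies. Counting starts at the starting form, with gas-phase electronic energy. The crossing costs a 9.9 kcal/mol barrier. The path started from a single starting conformer. Counted from the start, the final form is 1.9 kcal/mol higher. The final form then faces a barrier of 8.0 kcal/mol for the way back.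

The forecast can now be set against these results. The forecast of 8.0 kcal/mol for the barrier was 1.9 kcal/mol too low. On the twist at the start the forecaster said 56°, which is about 29° too narrow. Only this passage was computed, not the one that brings C3 past C5.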